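The bonds to make and to break all stand in the drawn reaction: `Clc1ccc([C@H:5]2[CH:3]=[CH:2][CH2:4][CH:6]=[CH:8]2)cc1>>Clc1ccc(-[c:5]2[cH:3][cH:2][cH:4][cH:6][cH:8]2)cc1.[H][H]`. The step drawn here, read from left to right, is a loss of dihydrogen from a cyclohexa-1,4-diene to an arene. The bond to make is H5-H4; the two to break are H5-C5 and C4-H4.

The starting material, `Clc1ccc([CH:5]2[CH:3]=[CH:2][CH2:4][CH:6]=[CH:8]2)cc1`, is a six-membered carbon ring with two double bonds, C3-C2 and C6-C8. Between those double bonds stand the two saturated ring carbons, C5 and C4, which face each other across the ring: C3 and C2 lie between them along one side, C8 and C6 along the other. C5 carries H5 and a para-chlorophenyl group, and it is the one ring carbon with a substituent other than hydrogen. C4 is a methylene carbon: it carries H4 and a second hydrogen, and that second hydrogen stays where it is. C3, C2, C6 and C8 each carry one hydrogen, and these four hydrogens stay in place as well. The chlorophenyl ring is joined to C5 by a single bond on both sides of the arrow.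

The two hydrogens that leave come from two different carbons, H5 from C5 and H4 from C4, and they end up in one molecule, `[H][H]`. In the ring, C5-C3, C5-C8, C2-C4 and C4-C6 are drawn single in the reactant and gain double-bond character. C3-C2 and C6-C8 give up their place as the two localised double bonds and become ring bonds like the other four. What is new in `Clc1ccc(-[c:5]2[cH:3][cH:2][cH:4][cH:6][cH:8]2)cc1` is the benzene ring, in which C5 bears the para-chlorophenyl group as its one substituent and C4 a single hydrogen.

Electronic energies in the gas phase, barriers from the reactant at its lowest located minimum; both levels on geometries from B3LYP-D3(BJ)/def2-SVP. 49.0 kcal/mol at M06-2X/def2-TZVP, 48.6 kcal/mol at ωB97M-V/def2-TZVP: this step's barrier moves by -0.4 kcal/mol between the two. In its class, 73 steps computed alike, the same change comes to -0.7 kcal/mol in the median and to between -0.9 kcal/mol and -0.4 kcal/mol in eight of ten: this step lies at the upper edge of that span. What to allow for on a next step of this class computed alike: 0.3 kcal/mol around the barrier at M06-2X/def2-TZVP with the class's median added, as in eight of ten or more of these steps. For this step the sum is 48.3 kcal/mol and the barrier at ωB97M-V/def2-TZVP 48.6 kcal/mol: 0.3 kcal/mol apart, within the allowance.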